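In `CCC/[C:5](=[N:6]\CC)[N:7](C)[C:9](C)=O>>CCC/[C:5]([N:6](CC)[C:9](C)=O)=[N:7]\C`, C9-N6 has to be made and C9-N7 has to be broken. The step drawn here, read from left to right, is a 1,3-shift of an acyl group between the two nitrogens of an amidine.

What are you looking at on the left? You have a carbon, C5, that carries a propyl chain and two nitrogens. N6 is doubly bonded to C5 and carries an ethyl group. N7 is singly bonded to C5 and carries a methyl group and an acetyl group, whose carbonyl carbon is C9. What else sits on C9? A methyl group and a doubly bonded oxygen.

And on the right? The acetyl group now stands on N6, so N6 has three single bonds: to C5, to its ethyl group and to C9. N7 is left with C5 and its methyl group. What happens between C5 and the two nitrogens? N7-C5 rises to a double bond, and C5-N6 drops to a single bond. You can count the atoms on both sides: the two molecules are isomers.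

Every structure stays as optimised in the gas phase; a solvent model changes the energy alone; as its zero a barrier has the reactant at its lowest located minimum; barriers are told in electronic energy, at B3LYP-D3(BJ)/def2-SVP. The barrier of this step is 29.9 kcal/mol in the gas phase, 26.0 kcal/mol in a conductor-like polarizable continuum model of acetonitrile, and the shift is -3.9 kcal/mol. In the class as counted, 86 steps, the median shift of the barrier is -2.1 kcal/mol; eight of ten lie between -3.8 kcal/mol and -0.8 kcal/mol; this step is one of the counted; it lies below that span. When a further step of the class is taken up, the barrier in the gas phase less 2.1 kcal/mol serves as the estimate of the one in the conductor-like model of acetonitrile, plus or minus 1.7 kcal/mol, the farthest that the span runs from its median; such a margin leaves the continuum model's own error aside; with 1.7 kcal/mol of margin on 2.1 kcal/mol, eight cases of ten share the sign of the shift, while its size runs from -3.8 kcal/mol to -0.8 kcal/mol. This step's barrier by the rule is 29.9 kcal/mol less 2.1 kcal/mol, which is 27.8 kcal/mol, and the calculation in the conductor-like model of acetonitrile has 26.0 kcal/mol, a distance of 1.8 kcal/mol, outside the margin; with nothing taken off the gap would be 3.9 kcal/mol.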